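Take this step and ask which bonds have to be made and which broken: `O=C(C(F)(F)F)[C:7]#[N+:8][S-:1].CO[C@H](C)[CH:4]=[O:3]>>CO[C@H](C)[C@@H:4]1[S:1][N:8]=[C:7](C(=O)C(F)(F)F)[O:3]1`. C7-O3 forms, S1-C4 forms, and no bond breaks outright. As drawn, from left to right, this step is a 1,3-dipolar cycloaddition of a nitrile sulfide to a carbonyl group. What are you looking at on the left? One molecule is the nitrile sulfide `O=C([C:7]#[N+:8][S-:1])C(F)(F)F`, a chain of C7, N8 and S1 with a triple bond C7-N8, the formal positive charge on N8 and the formal negative charge on S1. On C7 stands a carbonyl group, and that carbonyl carbon carries the trifluoromethyl group. The other molecule is the aldehyde `CO[C@H](C)[CH:4]=[O:3]`. Its carbon C4 bears one hydrogen and a double bond to O3, and next to C4 lies a stereocentre with a methoxy group, a methyl group and a hydrogen. And on the right? The product `CO[C@H](C)[C@H:4]1[O:3][C:7](C(=O)C(F)(F)F)=[N:8][S:1]1` is a five-membered ring holding one sulfur, one nitrogen, one oxygen and two carbons. O3 now links C4 and C7, and S1 links C4 and N8. C7-N8 stands as a double bond in the ring, and O3-C4 drops to a single bond. The formal charges on N8 and S1 are gone. What surrounds C4 now? A hydrogen, O3, S1 and the old stereocentre, four different neighbours, and the drawing gives C4 one definite configuration as a new stereocentre. C7 has O3, N8 and the carbonyl carbon as its neighbours. A reaction energy is the difference between the separate, relaxed molecules of the two sides; only the level of the energy changes: the geometries are those of B3LYP-D3(BJ)/def2-SVP; the energies are electronic, in the gas phase. The reaction energy of this step is -37.3 kcal/mol at B3LYP-D3(BJ)/def2-SVP, -47.4 kcal/mol at ωB97M-V/def2-TZVP, a shift of -10.1 kcal/mol. In this class, with 63 steps counted, the shift has its median at -8.3 kcal/mol; -10.0 kcal/mol to -6.9 kcal/mol holds eight of ten; this step, one of those counted, lies under that span. As to a further step of the class, the reaction energy at ωB97M-V/def2-TZVP is estimated as the one at B3LYP-D3(BJ)/def2-SVP less 8.3 kcal/mol, give or take 1.7 kcal/mol, that span's farthest reach from its median; it is the shift's spread that the margin measures: how near either level comes to the true value is another matter. For this step the rule yields -37.3 kcal/mol less 8.3 kcal/mol, that is -45.6 kcal/mol, where ωB97M-V/def2-TZVP gives -47.4 kcal/mol; the difference, 1.8 kcal/mol, is outside the margin.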